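The bonds at stake belong to this step, in which an iron hydride complex meets a ketone with chlorophenylthio groups on its methylene arms: `Clc1ccc(SC[C:6](CSc2ccc(Cl)cc2)=[O:4])cc1.[FeH2:3]<-1<-2(<-[C-]#[O+])<-[NH:5](CC[P:9]2(C(C)C)C(C)C)CC[P:1]1(C(C)C)C(C)C>>[FeH+:3]<-1<-2(<-[C-]#[O+])<-[P:9](C(C)C)(C(C)C)CC[NH:5]2CC[P:1]1(C(C)C)C(C)C.Clc1ccc(SC[CH:6](CSc2ccc(Cl)cc2)[O-:4])cc1`. As the drawing has it, C6-H3a forms, and Fe3-H3a breaks. The step is the shift of a hydride from a pincer complex of iron to a carbonyl group, as far as the ion pair. The ligands of Fe3 at the start include carbon monoxide and an amine pincer with two diisopropylphosphino arms, and the hydrides H3a and H3b sit on the same metal. The energies and structures stem from a neural network potential, OrbMol v2. In the pincer, N5 is the amine nitrogen and carries H5, while P1 and P9 are the phosphorus atoms of the arms. In the ketone, C6 is the carbonyl carbon and O4 its oxygen. The drawing leaves several questions open. What spin does the complex carry? Do the partners begin apart or together? Does H3a part from Fe3 entirely once it reaches C6? Does H5 stay on N5 or pass to O4? The complex was taken as a singlet throughout. At the start the two molecules make up one complex. No bond lengths are given for the start and the end, as too few were checked. The first distances concern the moving hydrogen H3a. At the saddle point C6-H3a reads 1.67 Å, and at the saddle point Fe3-H3a reads 1.70 Å. The next pair concerns the amine hydrogen H5. At the transition state O4···H5 is 1.89 Å, and N5-H5 reads 1.03 Å at the transition state. The remaining distances describe the carbonyl group and the metal. O4-C6 measures 1.24 Å at the saddle. Fe3-H3b comes to 1.52 Å in the transition state, and at the saddle point Fe3-N5 is 2.08 Å. Fe3-P1 is 2.22 Å at the saddle point, and Fe3-P9 is 2.23 Å at the saddle point. The last questions find their answers in the final structure. The drawing leaves it out, but at the end H3a is still held by Fe3 as well. At the end H5 is still on N5 and holds O4, and the two ions lie together as a pair. OrbMol v2 was fitted to ωB97M-V/def2-TZVPD; a small network trained at this level on like steps corrected the electronic energies. How far does the step climb, and where does it finish? Barriers count from the starting form, as gas-phase electronic energy. The path crosses a saddle point 5.0 kcal/mol above the start. Only one starting arrangement and conformer of the partners was followed. The second minimum sits 3.0 kcal/mol below the first, which leaves a return barrier of 8.0 kcal/mol. Electronic energies contain no zero-point energy, while a hydrogen moves in this step. The other steps of the cycle were not computed.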